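In `O=C[C:5]1=[C:2](Cl)[C@H:1]2CC[C@@H:6]1[C:8]2=[O:7]`, C2 carries a chlorine atom and C5 carries a formyl group, and a double bond joins these two carbons. C1 stands next to C2, C6 stands next to C5, and each of them carries one hydrogen. C8, the carbon of a ketone with O7 as its oxygen, is bonded to both C1 and C6, and two methylene groups link C1 to C6 by the other route.

What stands on the right of the arrow? The products are `O=C[C:5]1=[CH:6]CC[CH:1]=[C:2]1Cl` and `[C-:8]#[O+:7]`.

As drawn, from left to right, this step is a cheletropic loss of carbon monoxide from a cyclic ketone to a diene.

Which bonds break? Two bonds break, C1-C8 and C6-C8. C8 leaves with O7 as carbon monoxide, and C8-O7, drawn double in the ketone, is drawn triple in that product.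

What becomes of the four carbons that stay in the diene? C1-C2 rises to a double bond, C5-C6 rises to a double bond, and C2-C5 drops to a single bond. C1 and C6 are the ends of the diene, and C2 and C5 are its inner carbons.

A solvent model enters by single points alone, on the geometries optimised in the gas phase; the barriers told here are electronic energies, all at B3LYP-D3(BJ)/def2-SVP; as its zero a barrier has the reactant at its lowest located minimum.

For this step the calculation gives a barrier of 35.3 kcal/mol in a conductor-like polarizable continuum model of acetonitrile and of 36.4 kcal/mol in the SMD (solvation model based on density) continuum model of acetonitrile; the shift with the change of model is +1.1 kcal/mol.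

With 453 steps of this class counted, the shift of the barrier has +1.3 kcal/mol as its median and +1.0 kcal/mol to +2.1 kcal/mol as the span of eight in ten; this step, itself counted, lies within that span.

If a further step of this class is in question, add 1.3 kcal/mol to its barrier in the conductor-like model of acetonitrile to estimate the one in the SMD model of acetonitrile, in most cases within 0.8 kcal/mol (so far does the span reach from its median); the margin takes up the spread of the shift: how near a continuum model comes to a real solvent is another matter; the margin of this class is larger than half of its median shift (0.8 kcal/mol against 1.3 kcal/mol): in eight of ten counted steps the barrier shifts the same way, by +1.0 kcal/mol at one end and +2.1 kcal/mol at the other.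

For the step at hand, 35.3 kcal/mol plus 1.3 kcal/mol gives 36.6 kcal/mol; the calculation in the SMD model of acetonitrile gives 36.4 kcal/mol, so that 0.2 kcal/mol lies between the two, inside the margin; had nothing been added, 1.1 kcal/mol would lie between the two.

How often such an estimate holds was counted on some computed cases of the class; for further cases it may hold less often.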